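The forecaster saw the drawn structures, the level and the medium, and it saw which bonds change; it saw no number from the calculation. The reaction as drawn is `C[Se:7]c1c(F)c(F)c(F)c(F)c1F.C[C@:8]1(C(F)(F)F)[O:6][O:3]1>>C[Se@:7](c1c(F)c(F)c(F)c(F)c1F)=[O:6].C[C:8](C(F)(F)F)=[O:3]`. As drawn, from left to right, this step is an oxidation of a selenide to the selenoxide by a dioxirane. Partner A is `C[Se:7]c1c(F)c(F)c(F)c(F)c1F`, which bears Se7, and partner B is `C[C:8]1(C(F)(F)F)[O:6][O:3]1`, which bears O3, O6 and C8. On the left, Se7 carries a methyl group and a pentafluorophenyl ring. The other molecule has a three-membered ring of C8, O3 and O6, and C8 bears a methyl group and a trifluoromethyl group. On the right, O6 stands on Se7 in the selenoxide, and O3 stands on C8 in the ketone. Se7-O6 forms, while O6-O3 and O6-C8 break. O3-C8 rises to a double bond.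

The forecaster reasoned that the selenium lone pair would attack one oxygen along the axis of the oxygen-oxygen bond. It thought that the weak oxygen-oxygen bond would make the dioxirane a strong electrophilic oxygen donor. It reasoned that the trifluoromethyl group on C8 would make the transferred oxygen even more electrophilic. The pentafluorophenyl ring was expected to withdraw electron density and leave the selenium lone pair less available. The forecaster judged that the barrier would come from a balance between the reactive dioxirane and the deactivated selenide. It assumed that no solvent would stabilize the polarized transition state. The forecaster expected O6-O3 to stretch as selenium came in. It reasoned that O6-C8 would lag, since that bond should break only as the carbonyl forms. The forecaster concluded that the bonding changes of the exothermic transfer would still lie ahead at the saddle point, and that the transition state would be early.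

What follows is electronic energy at ωB97M-V/def2-TZVP on geometries from B3LYP-D3(BJ)/def2-SVP in the gas phase, with each barrier counted from the separated molecules, wherever nothing else is named. For the step as a whole, the calculation gives a reaction energy of -30.9 kcal/mol at ωB97M-V/def2-TZVP//B3LYP-D3(BJ)/def2-SVP in the gas phase, in electronic energy, between the separate, relaxed molecules of the two sides. The climb to the saddle point comes out as a barrier of 6.6 kcal/mol at ωB97M-V/def2-TZVP//B3LYP-D3(BJ)/def2-SVP in the gas phase, in electronic energy, above the separated molecules. The blind forecast of 9.0 kcal/mol for the barrier in electronic energy above the separated molecules at ωB97M-V/def2-TZVP//B3LYP-D3(BJ)/def2-SVP in the gas phase lies 2.4 kcal/mol over the calculated value.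

As for the cost of reshaping the molecules, the electronic distortion energy of partner B at B3LYP-D3(BJ)/def2-SVP in the gas phase, 13.5 kcal/mol, is larger than that of partner A, 1.1 kcal/mol. Against that cost stands an electronic interaction energy of -20.4 kcal/mol between the two distorted partners at the transition state at B3LYP-D3(BJ)/def2-SVP in the gas phase. On the orbital side, the gap from the HOMO of partner A to the LUMO of partner B at B3LYP-D3(BJ)/def2-SVP, 5.0 eV, is smaller than the gap from the HOMO of partner B to the LUMO of partner A at B3LYP-D3(BJ)/def2-SVP, 6.9 eV.

The geometry comes next. The intact ring shows O6-O3 measuring 1.50 Å at the reactant end of the path, and the saddle point shows O6-O3 measuring 1.76 Å at the transition state. The forecast of 1.88 Å for O6-O3 is 0.12 Å longer than the calculated value and counts as a hit. In the same ring, the optimised structures give O6-C8 measuring 1.38 Å at the reactant end of the path and O6-C8 measuring 1.39 Å at the transition state. The forecast of 1.43 Å for O6-C8 is 0.04 Å longer than the calculated value and counts as a hit. The incoming selenium stands at Se7-O6 measuring 2.41 Å, and the selenoxide has Se7-O6 measuring 1.65 Å at the product end of the path.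

How far have the bonds come at the saddle point? Bond orders are Wiberg bond orders in the IAO basis and charges are IAO charges, at B3LYP-D3(BJ)/def2-SVP. The computed structure has a bond order of 0.30 for Se7-O6 at the transition state, a bond order of 0.63 for O6-O3 and a bond order of 0.92 for O6-C8. Partner A has given up 0.34 e of charge at the transition state, and partner B has taken up 0.34 e of charge at the transition state. Se7-O6 has made 24% of its change in bond order at the transition state, and O6-O3 has made 34% of its change in bond order. O6-C8 has made 1% of its change in bond order. The three forming and breaking bonds have made 20% of their change in bond order on average. The blind forecast that the transition state would be early holds: the saddle point is early.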